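I read the drawing. The reaction on my page is `C[C:9](=[CH:6]/N)/[C:1](N)=[C:3](\C)N>>C[C:9]1=[C:1](N)[C:3](C)(N)[CH:6]1N`. I take the groups atom by atom. C3 carries a methyl group and an amino group. C6 carries an amino group and a hydrogen. Next to C3 sits C1, with an amino group of its own. Next to C6 sits C9, with a methyl group. That makes three amino groups and two methyl groups, and all five stay on their carbons in the product. No hydrogen moves either.

Now the skeleton. The four carbons run C6, C9, C1, C3 as an open chain. C9-C6 and C1-C3 are drawn as double bonds, and C1-C9 is drawn single between them. C3 and C6 are the two chain ends. On the right side of the arrow those ends are joined, so a ring closes. The product is drawn with a ring of four carbons.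

I write the bookkeeping down. C3-C6 is the new bond. C1-C3 drops to a single bond. C9-C6 drops to a single bond. C1-C9 rises to a double bond. That is one bond formed and three bonds changing order, and nothing breaks.

Now I fix the conventions. What follows is electronic energy at B3LYP-D3(BJ)/def2-SVP in the gas phase wherever nothing else is named, with each barrier counted from the minimum at the reactant end of the path. The bond orders are of Wiberg's kind, in the IAO basis and the charges are IAO charges.

The bond to watch is C3-C6, the one absent from the left side of the arrow. At 24% of the stretch of the path in which the bonds change the electronic energy at B3LYP-D3(BJ)/def2-SVP in the gas phase is 30.8 kcal/mol above the minimum at the reactant end of the path, with C3-C6 at 2.60 Å (bond order 0.15).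

How high is the top of the path? For the top, the calculation gives a barrier of 39.9 kcal/mol in electronic energy above the minimum at the reactant end of the path at B3LYP-D3(BJ)/def2-SVP in the gas phase. Beside it stands a barrier of 42.1 kcal/mol in electronic energy above the minimum at the reactant end of the path at ωB97M-V/def2-TZVP//B3LYP-D3(BJ)/def2-SVP in the gas phase.

Where on the stretch does that top lie? The transition state comes at 54% of the stretch of the path in which the bonds change. And how does that position read? Judged by how far the bond changes have come, the transition state is central.

In how many stages do the bonds change? Along the path the bonds change in one stage.

Where does C3-C6 reach the midpoint of its change? C3-C6 is half changed at 59% of the stretch of the path in which the bonds change.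

I go on past the top and stay with C3-C6. At 97% of the stretch of the path in which the bonds change the electronic energy at B3LYP-D3(BJ)/def2-SVP in the gas phase is 21.7 kcal/mol above the minimum at the reactant end of the path, with C3-C6 at 1.67 Å (bond order 0.85). At 97% of that stretch the path is not yet at its end: the energy there lies 13.1 kcal/mol above the minimum at the product end of the path. The calculation finds a reaction energy in electronic energy between the minima at the two ends of the path at B3LYP-D3(BJ)/def2-SVP in the gas phase that comes to 8.6 kcal/mol.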